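Two bonds have to be made in `C[CH:1]=[N+:9]=[N-:8].CC(=O)[C:5]#[CH:3]>>CC(=O)[C:5]1=[CH:3][C@@H:1](C)[N:9]=[N:8]1`: C1-C3 and N8-C5. No bond has to be broken outright, but two of the drawn multiple bonds each give up one bond: C1-N9 drops to a single bond, and C3-C5 goes from a triple bond to a double bond. The reactants can be read atom by atom. In `C[CH:1]=[N+:9]=[N-:8]`, C1 carries a methyl group and a hydrogen and is doubly bonded to N9, the central nitrogen, which bears the formal positive charge; N8, at the end of the chain, bears the formal negative charge. In `[CH:3]#[C:5]C(C)=O`, C3 is the alkyne carbon that carries a hydrogen, and C5 is the alkyne carbon that carries the acetyl group. The three-atom chain C1, N9, N8 thus meets the two-atom unit C3, C5 end to end: C1 joins C3, and N8 joins C5. Counting the bonds at each atom checks the drawing. C1 keeps four bonds, to the methyl carbon, the hydrogen, N9 and C3. C3 has its hydrogen, C1 and a double bond to C5. C5 has the acetyl carbon, N8 and that same double bond. Between N9 and N8 the drawing shows a double bond on both sides of the arrow. Both formal charges are gone in `CC(=O)[C:5]1=[CH:3][C@@H:1](C)[N:9]=[N:8]1`, a neutral ring of five atoms: C5, C3, C1, N9 and N8. C1 is the one saturated ring atom, and the product is drawn with a single configuration there. Neither the acetyl group nor the methyl group has a bond among those that change. At the saddle point the reacting atoms form a ring of five atoms, with C1-C3 and N8-C5 both being made in the same step. What does this single step cost?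

No structure was relaxed in a solvent: each number there rests on single points at the gas-phase geometries and is set against the gas phase; energies are electronic, at B3LYP-D3(BJ)/def2-SVP, the barrier counted from the complex of the two partners; 0.5 kcal/mol or less counts as about the same. For this step the calculation gives a barrier of 11.1 kcal/mol in the gas phase. Acetonitrile lowers the barrier by 3.3 kcal/mol in the conductor-like model and lowers it by 3.1 kcal/mol in SMD. Toluene lowers the barrier by 1.6 kcal/mol in the conductor-like model and lowers it by 1.6 kcal/mol in SMD. Acetonitrile leaves the barrier 1.7 kcal/mol below where toluene leaves it, both in the conductor-like model. By charge is meant the IAO charge. The labelled atoms are C1, N9 and N8 of the diazo unit and C3 and C5 of the alkyne: C1-C3 and N8-C5 form, C1-N9 drops to a single bond, and C3-C5 goes from a triple bond to a double bond. Signs aside, the labelled atoms bear 0.17 e less charge at the transition state than at the reactant end of the path. In every 100 steps computed alike whose labelled atoms bear over 0.10 e less charge, signs aside, at the transition state, acetonitrile in the conductor-like model lowers the barrier in 31, raises it in 33 and leaves it about the same in 36: this step belongs to the 31 with the lower barrier; in SMD acetonitrile lowers this step's barrier.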